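In `C/[N:4]=[N+:7](\C)[N-:9]C(=O)OC`, N9 carries the ester group and the formal negative charge, N7 carries a methyl group and the formal positive charge, and N4 carries a methyl group. In `[CH:5]#[C:6]SC`, C6 bears the methylthio group and C5 bears a hydrogen atom. The step as drawn is `COC(=O)[N-:9]/[N+:7](C)=[N:4]/C.CS[C:6]#[CH:5]>>COC(=O)[N:9]1[N:7](C)[N:4](C)[CH:5]=[C:6]1SC`. The step drawn here, read from left to right, is a 1,3-dipolar cycloaddition of an azimine to an alkyne. Two bonds form, N4-C5 and N9-C6, and the ring of N9, N7, N4, C5 and C6 closes with five atoms. C5-C6 drops to a double bond, and N4-N7 drops to a single bond.

The forecaster reasoned that the methyl group on N7 would deny the dipole a linear form with a triple bond. The charge separation should then be real and high in energy, and that should make the azimine a reactive starting point. Such a high starting point would be expected to give a low barrier. The forecaster judged the terminal alkyne small enough to keep the cost at the transition state low. Two new sigma bonds in place of pi bonding should make the reaction strongly exothermic.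

From here on, the level is ωB97M-V/def2-TZVP//B3LYP-D3(BJ)/def2-SVP in the gas phase and the energies are given in electronic energy, unless something else is named; a barrier is counted from the separated molecules. The calculation gives a 14.2 kcal/mol barrier in electronic energy above the separated molecules at ωB97M-V/def2-TZVP//B3LYP-D3(BJ)/def2-SVP in the gas phase. Concerning the height of this barrier, the blind forecast of 11.0 kcal/mol for the barrier in electronic energy above the separated molecules at ωB97M-V/def2-TZVP//B3LYP-D3(BJ)/def2-SVP in the gas phase lies 3.2 kcal/mol under the calculated value. The first refinement brings a 15.3 kcal/mol barrier in electronic energy with zero-point energy above the separated molecules at ωB97M-V/def2-TZVP//B3LYP-D3(BJ)/def2-SVP in the gas phase. Enthalpy comes next, with a 14.8 kcal/mol barrier in enthalpy above the separated molecules at ωB97M-V/def2-TZVP//B3LYP-D3(BJ)/def2-SVP in the gas phase.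

The free energy of activation is the difference in free energy between the saddle point and the reactants in their standard state, the quantity that enters a rate constant. The step then carries a 28.3 kcal/mol barrier in free energy (harmonic, 1 atm) above the separated molecules at ωB97M-V/def2-TZVP//B3LYP-D3(BJ)/def2-SVP in the gas phase. A separate treatment of the low modes leaves a 28.9 kcal/mol barrier in free energy (low modes after Grimme, 1 atm) above the separated molecules at ωB97M-V/def2-TZVP//B3LYP-D3(BJ)/def2-SVP in the gas phase. A change of standard state gives a 26.4 kcal/mol barrier in free energy (harmonic, 1 M) above the separated molecules at ωB97M-V/def2-TZVP//B3LYP-D3(BJ)/def2-SVP in the gas phase. Both treatments at once give a 27.0 kcal/mol barrier in free energy (low modes after Grimme, 1 M) above the separated molecules at ωB97M-V/def2-TZVP//B3LYP-D3(BJ)/def2-SVP in the gas phase.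

Now to where the step leads. The step shows a reaction energy of -51.3 kcal/mol in electronic energy between the minima at the two ends of the path at B3LYP-D3(BJ)/def2-SVP in the gas phase. The path has a reaction energy of -52.3 kcal/mol in electronic energy between the minima at the two ends of the path at ωB97M-V/def2-TZVP//B3LYP-D3(BJ)/def2-SVP in the gas phase. The calculation also finds a reaction energy of -62.3 kcal/mol in electronic energy between the separate, relaxed molecules of the two sides at ωB97M-V/def2-TZVP//B3LYP-D3(BJ)/def2-SVP in the gas phase. The blind forecast of -52.0 kcal/mol for the reaction energy in electronic energy between the separate, relaxed molecules of the two sides at ωB97M-V/def2-TZVP//B3LYP-D3(BJ)/def2-SVP in the gas phase lies 10.3 kcal/mol over the calculated value.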